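We begin at the board with the groups on the drawn atoms: `c1cccc(/[CH:8]=[CH:2]/C(c2c(oc(C)c2)C)=O)c1O.C1[CH:6]=[CH:4][CH:7]=[CH:9]1.c1c(C(F)(F)F)cc(C(F)(F)F)cc1NC(NC1CCCCC1)=S>>c1(ccccc1[C@H:8]1[C@H:2](C(=O)c2cc(oc2C)C)[C@@H:6]2[CH:4]=[CH:7][C@H:9]1C2)O.c1c(NC(=S)NC2CCCCC2)cc(C(F)(F)F)cc1C(F)(F)F`. C2 carries the ketone carbonyl, and the far side of that carbonyl bears a furan ring with two methyl groups. C8 carries a phenyl ring with a hydroxyl group in the ortho position. In the cyclopentadiene, C6 and C9 are the two ends of the diene, joined through the ring's methylene carbon. The aryl cyclohexyl thiourea, with its two trifluoromethyl groups, stands unchanged on both sides as we have drawn it.

We write down what must change. Two bonds form, C8-C9 and C2-C6. C2-C8 falls to a single bond, as do C9-C7 and C4-C6, while C7-C4 rises to a double bond.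

This is a Diels-Alder reaction of an unsaturated carbonyl compound with a thiourea beside it.

Before any numbers, we take the forecast. The forecaster had the drawings, the bonds that change, the method and the questions, and no number. The forecaster reasoned that the ketone would draw electron density out of the alkene. It expected the largest acceptor orbital coefficient on C8. C9 should therefore bond to that carbon first. The forecaster expected the thiourea to widen the imbalance through its contact with the ketone oxygen. The forecaster argued that the aryl group on C8 would hinder approach and lose conjugation with the alkene. The hydroxyphenyl and dimethylfuryl groups should also make the substrate less electrophilic. It therefore expected a moderate imbalance between the two forming bonds. The forecaster judged that lost conjugation would add to the barrier. Activation by the thiourea should take some of that back. Behind geometries and energies stands OrbMol v2 (a neural network potential). The potential was trained to match ωB97M-V/def2-TZVPD. Energies and geometries both carry a correction from a small network taught on like steps at the potential's target DFT level.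

What does the saddle point look like? The transition state shows lengths of 2.07 Å for C8-C9 and 2.37 Å for C2-C6. The forecast of 2.10 Å for C8-C9 is 0.03 Å longer than the calculated value. The forecast of 2.55 Å for C2-C6 is 0.18 Å longer than the calculated value. Set beside these we have a C8-C9 separation of 1.57 Å at the path's end and C2-C6 at 1.58 Å in the path's last minimum.

Now we ask about the bonds themselves. The bond orders are Wiberg values, from GFN2-xTB. The two forming bonds appear as C8-C9 with a bond order of 0.38 in the transition state and C2-C6 with a bond order of 0.22. The alkene of the substrate stands as C2-C8 with a bond order of 1.39. Around the cyclopentadiene ring we read C9-C7 with a bond order of 1.42, C7-C4 with a bond order of 1.39 and C4-C6 with a bond order of 1.51.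

How high is the climb? Barriers are counted from the minimum on the reactant side, as gas-phase electronic energy; at the start of the path the molecules lie together as one complex. For this step we find a 16.4 kcal/mol barrier. The blind guess of 17.0 kcal/mol for the barrier lies 0.6 kcal/mol over the calculated value. The start is one located arrangement of the partners, in one conformer, which need not be the lowest.

And where do the products lie? Next comes a reaction energy of -21.8 kcal/mol, between the path's two minima, the products staying together as one complex. A hydrogen bond that is not drawn joins a hydrogen on nitrogen of the aryl cyclohexyl thiourea to a carbonyl oxygen at all three points. A hydrogen bond that is not drawn joins another hydrogen on nitrogen of the aryl cyclohexyl thiourea to a carbonyl oxygen at all three points. The carbonyl group on the alkene lies under the diene (endo), and the other approach is not told here.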